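Notes to self on the ring closure of `C[C:6](C)=[CH:3]/[CH:5]=[CH:8]/O` to `C[C:6]1(C)[CH:3]=[CH:5][C@H:8]1O`.

Start with what sits where. C6 is one end of the four-carbon chain and carries two methyl groups. C8 is the other end and carries the hydroxyl group and one hydrogen. C3 and C5 are the two inner carbons, each with one hydrogen. In the reactant the drawn double bonds are C6-C3 and C8-C5, with a single bond between the inner carbons.

Now the bookkeeping. C6-C8 forms, and that closes a ring of four atoms: C6, C3, C5, C8. C6-C3 drops to a single bond. C3-C5 rises to a double bond. C8-C5 drops to a single bond. In the product C6 is a ring carbon with four carbon neighbours, and C8 has become a stereocentre that still holds the hydroxyl group. Nothing leaves the molecule and nothing is added, so the whole event is a reshuffle of four bonds among four carbons.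

Questions I want answered as I walk the path. How long is the gap between the two chain ends at each stop, and how much bond is there? Where in the stretch does the transition state lie? How high is the barrier? Does the path run in one go or in several stages?

Two conventions to fix up front. For the bonding numbers, by bond order is meant the Wiberg bond order in the IAO basis. For the energetics, energies are given in electronic energy at B3LYP-D3(BJ)/def2-SVP in the gas phase, unless something else is named, and a barrier is counted from the minimum at the reactant end of the path.

On the number of stages, the path runs in one stage.

The thing to watch throughout is the distance between the dimethyl carbon and the hydroxyl carbon. At my opening stop on the reactant side, the calculation gives this situation for the two ends: 25% into the stretch of the path in which the bonds change, the electronic energy at B3LYP-D3(BJ)/def2-SVP in the gas phase stands at 35.7 kcal/mol above the minimum at the reactant end of the path; C6-C8 is 2.36 Å long (bond order 0.24).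

Next thing to look at is the top. Where is it? According to the calculation, the transition state comes at 46% of the stretch of the path in which the bonds change. As for its character, judged by how far the bond changes have come, the transition state is central. For the new bond itself, the calculation finds that C6-C8 reaches half of its change at 48% of the stretch of the path in which the bonds change.

How high is the top? The calculation gives a barrier of 40.0 kcal/mol in electronic energy above the minimum at the reactant end of the path at B3LYP-D3(BJ)/def2-SVP in the gas phase. On the same geometries, the second method gives a barrier of 39.6 kcal/mol in electronic energy above the minimum at the reactant end of the path at ωB97M-V/def2-TZVP//B3LYP-D3(BJ)/def2-SVP in the gas phase.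

What remains is the product end of the stretch. There the question is how close the ring is to its drawn form at the two former chain ends, and where the energy stands. The calculation places the closing stop as follows: 99% into the stretch of the path in which the bonds change, the electronic energy at B3LYP-D3(BJ)/def2-SVP in the gas phase stands at 21.7 kcal/mol above the minimum at the reactant end of the path; C6-C8 is 1.70 Å long (bond order 0.87).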